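The acetoxy member: `CC(=O)O[C@:4]1(C)[CH2:9][CH:7]=[N:6]1>>CC(=O)O/[C:4](C)=[N:6]/[CH:7]=[CH2:9]`. The phenyl member: `C[C@@:4]1(c2ccccc2)[CH2:9][CH:7]=[N:6]1>>C/[C:4](c1ccccc1)=[N:6]\[CH:7]=[CH2:9]`.

The two reactions drawn here belong to one class: read from left to right, each is a four-electron ring opening of a 1-azetine.

What stays the same in both: a four-membered ring of three carbons and one nitrogen, with one double bond inside the ring and a methyl group on the ring carbon that is singly bonded to nitrogen. By the labels, C4 carries that methyl group and is bonded to N6 and C9. C9 is the ring methylene, and C7 is the carbon with one hydrogen, double-bonded to N6. The one bond that breaks is C9-C4, which opens the ring, and no bond forms between atoms that were unbonded. C7-N6 drops to a single bond, while C9-C7 rises to a double bond and N6-C4 rises to a double bond. One group differs, and it sits on C4: the acetoxy member has an acetoxy group there, attached through its singly bonded oxygen, and the phenyl member has a phenyl ring, attached through a ring carbon. So the varied group stands directly on a reacting atom, one end of the bond that breaks. Each product is an open chain running C9, C7, N6, C4: a vinyl group on N6, with N6 double-bonded to C4, and C4 still bearing its methyl and the varied group.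

Which barrier is the lower is said only for gaps over 1.0 kcal/mol; all barriers here come from one level, B3LYP-D3(BJ)/def2-SVP, in the gas phase; both kinds of energy are asked on one set of geometries, optimised at B3LYP-D3(BJ)/def2-SVP, with the harmonic frequencies from there; for either member a barrier is the height above the reactant at its lowest located minimum; the free energies are for 298.15 K, each molecule taken as an ideal gas at 1 atm. In electronic energy, the acetoxy member has a barrier of 28.8 kcal/mol and the phenyl member one of 30.4 kcal/mol, a gap of 1.6 kcal/mol with the acetoxy member as the lower. The acetoxy member comes to a barrier of 27.4 kcal/mol in free energy, the phenyl member to one of 29.1 kcal/mol, a gap of 1.7 kcal/mol with the acetoxy member as the lower. Between electronic energy and free energy the two barriers move by -1.4 kcal/mol (the acetoxy member) and -1.3 kcal/mol (the phenyl member); the gap, the phenyl member's barrier less the acetoxy member's, goes from +1.6 kcal/mol to +1.7 kcal/mol: a move of 0.1 kcal/mol. Over 399 counted pairs, made of 336 reactions of this class, barriers move by 1.6 kcal/mol in the median, gaps by 0.3 kcal/mol, each taken without its sign; in eight of ten pairs the gap moves by 0.7 kcal/mol at most; counted over the 266 pairs whose gap is called in electronic energy: the same order in free energy in 251, the other order in none, too close to call in 15; the count holds this pair too. Where a further pair of the class comes in, the estimate of the gap in free energy is the gap in electronic energy, to within 0.7 kcal/mol in eight cases of ten; against a gap's 0.3 kcal/mol, a barrier's own median move is 1.6 kcal/mol: twice as much or more; the 0.7 kcal/mol comes from the spread of the gaps' moves and holds nothing of the error of the harmonic treatment. This pair's gap moves by 0.1 kcal/mol, within the 0.7 kcal/mol that eight of ten keep; the acetoxy member has the lower barrier in electronic energy and in free energy alike: the order holds.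

How often such an estimate holds was counted on some computed cases of the class; for further cases it may hold less often.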